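Read the drawing for what sits on and next to the reacting atoms: `C/[N:8]=[N+:4](\C)[N-:6]C(=O)C(F)(F)F.C[C:7](C)=[CH2:9]>>C[N:8]1[N:4](C)[N:6](C(=O)C(F)(F)F)[CH2:9][C:7]1(C)C`. As drawn, from left to right, this step is a 1,3-dipolar cycloaddition of an azimine to an alkene.

The nitrogen compound is an open chain of three nitrogens, N8, N4 and N6. N8, at one end, carries a methyl group and is drawn with a double bond to N4. N4, the middle atom, carries a methyl group of its own and the formal positive charge. N6, at the other end, carries the formal negative charge and is bonded to a trifluoroacetyl group, a carbonyl carbon bearing a trifluoromethyl group. The other molecule is isobutene. Its double bond joins C7 and C9. C7 bears two methyl groups and no hydrogen, and C9 is a methylene end with two hydrogens.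

N8-C7 forms, joining the methyl-bearing end of the chain to the carbon with the two methyl groups. N6-C9 forms as the other new bond, joining the end with the trifluoroacetyl group to the methylene carbon. N8-N4 drops to a single bond, and C7-C9 drops to a single bond. The product carries no formal charges. It is a five-membered ring of three nitrogens and two carbons. In that ring, C7 has bonds to N8, to C9 and to both of its methyl groups, and C9 lies between C7 and N6.

The structures are the gas-phase ones throughout, and a solvent model is laid on them in single-point calculations; a barrier is counted from the separated molecules; all barriers rest on electronic energies from B3LYP-D3(BJ)/def2-SVP. In the gas phase this step's barrier is 6.4 kcal/mol; in a conductor-like polarizable continuum model of acetonitrile it is 11.7 kcal/mol; the shift with the change of medium is +5.3 kcal/mol. Across the 203 steps counted in this class, the median of the shifts is +4.1 kcal/mol, and +1.7 kcal/mol to +6.3 kcal/mol is the span of eight in ten; this step, itself counted, lies within that span. As for a further step of this class, its barrier in the gas phase plus 4.1 kcal/mol stands for the one in the conductor-like model of acetonitrile, the margin being 2.4 kcal/mol, the farthest that the span runs from its median; the margin is as wide as the shift scatters in the class and says nothing of a model's accuracy; at 2.4 kcal/mol the margin is over half of the median's 4.1 kcal/mol: the rule says which way the barrier shifts rather than how far. This step's barrier by the rule is 6.4 kcal/mol plus 4.1 kcal/mol, which is 10.5 kcal/mol; computed in the conductor-like model of acetonitrile, the barrier is 11.7 kcal/mol, so that 1.2 kcal/mol lies between the two, inside the margin; the barrier in the gas phase, left as it is, lies 5.3 kcal/mol from the value computed in the conductor-like model of acetonitrile. B3LYP-D3(BJ)/def2-SVP puts this step's gas-phase barrier too low: on the same geometries ωB97M-V/def2-TZVP gives 15.4 kcal/mol.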